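Two bonds change in `c1ccc2c(c1)[C@H]1C[C@@H]2C[N:5](CC=C)CC1.C([CH2:8][Br:2])=C>>c1c2[C@@H]3C[C@H](c2ccc1)CC[N+:5](CC=C)([CH2:8]C=C)C3.[Br-:2]`: N5-C8 forms and C8-Br2 breaks. As drawn, the step is a halide displacement at carbon by a tertiary amine. Look at the substrate's reacting atom. N5 carries an allyl group and two ring carbons, and it has no hydrogen on it. On the other partner, C8 is a methylene carbon joined to Br2 and to one carbon of the double bond. In the product N5 bears four carbons and a formal positive charge, and Br2 is bromide.

That leaves some practical questions. How long are the two reacting bonds at the transition state? How far has each one changed there? Which partner gives up charge? And what does the climb cost?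

For reference, the allyl bromide has C8-Br2 of length 1.96 Å at the path's reactant end, and the product has N5-C8 of length 1.53 Å at the end of the path. The calculation finds lengths of 1.98 Å for N5-C8 and 2.59 Å for C8-Br2 in the transition structure, with N5-C8-Br2 at 159° at the transition state.

Now to how far each bond has changed, where GFN2-xTB gave both the charges and the Wiberg bond orders. The computed structure has an N5-C8 bond order of 0.37 at the transition state, beside a C8-Br2 bond order of 0.42.

Which way does the charge go between the two partners? Here the substrate has given up charge at the saddle point, and the allyl bromide has taken up charge at the transition state.

That leaves the cost of the step. Both energies and geometries were taken from OrbMol v2 (a neural network potential). As a convention, the measure is gas-phase electronic energy, from the separate molecules, except where stated. For this step, the computed result is a 22.3 kcal/mol barrier. The path was traced from one starting conformer. The potential aims to copy ωB97M-V/def2-TZVPD.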